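How high is the barrier of the step `CC[N+:8](=[CH2:6])[O-:7].CO/[CH:1]=[CH:4]/C#N>>CC[N:8]1[CH2:6][C@@H:4](C#N)[C@H:1](OC)[O:7]1` at each of several levels of theory?

C6-C4 and O7-C1 have to be made, which joins the methylene end of the nitrone to the carbon bearing the cyano group and the nitrone oxygen to the carbon bearing the methoxy group. C6-N8 drops to a single bond, and C4-C1 drops to a single bond. N8, which carries the ethyl group, gives up its positive formal charge, and O7 gives up its negative one. The product is a five-membered ring of N8, C6, C4, C1 and O7. As drawn, from left to right, this step is a 1,3-dipolar cycloaddition of a nitrone to an alkene.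

The saddle point of this step is endo, with the cyano group as reference group, and at it the reacting atoms form a ring of five atoms. That saddle point and the minima on both sides were optimised at B3LYP-D3(BJ)/def2-SVP, and every other level in this answer is a single point on those structures. Two questions are open. What does going to another level do to the barrier, and by how much? What does the reaction energy come to at each level?

Unless the sentence names something else, read every energy as electronic energy at B3LYP-D3(BJ)/def2-SVP in the gas phase and every barrier as measured from the separated molecules.

Take the level with the same basis set to begin with: going from B3LYP-D3(BJ)/def2-SVP to B3LYP/def2-SVP//B3LYP-D3(BJ)/def2-SVP, in electronic energy in the gas phase, raises the barrier, counted from the separated molecules, by 8.0 kcal/mol. Now a change of both functional and basis set: going from B3LYP-D3(BJ)/def2-SVP to M06-2X/6-311+G(d,p)//B3LYP-D3(BJ)/def2-SVP, in electronic energy in the gas phase, raises the barrier, counted from the separated molecules, by 2.1 kcal/mol. A third name comes next: going from B3LYP-D3(BJ)/def2-SVP to PBE0-D3(BJ)/def2-TZVP//B3LYP-D3(BJ)/def2-SVP, in electronic energy in the gas phase, raises the barrier, counted from the separated molecules, by 2.5 kcal/mol. The last level of the series brings the final shift: going from B3LYP-D3(BJ)/def2-SVP to ωB97X-D/def2-TZVP//B3LYP-D3(BJ)/def2-SVP, in electronic energy in the gas phase, raises the barrier, counted from the separated molecules, by 6.5 kcal/mol.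

Now the barriers themselves, starting from the level of the optimisation. The step has a barrier of 3.7 kcal/mol in electronic energy above the separated molecules at B3LYP-D3(BJ)/def2-SVP in the gas phase. Next in the series stands a barrier of 11.7 kcal/mol in electronic energy above the separated molecules at B3LYP/def2-SVP//B3LYP-D3(BJ)/def2-SVP in the gas phase. The third entry is a barrier of 5.8 kcal/mol in electronic energy above the separated molecules at M06-2X/6-311+G(d,p)//B3LYP-D3(BJ)/def2-SVP in the gas phase. Then comes a barrier of 6.2 kcal/mol in electronic energy above the separated molecules at PBE0-D3(BJ)/def2-TZVP//B3LYP-D3(BJ)/def2-SVP in the gas phase. The series closes with a barrier of 10.2 kcal/mol in electronic energy above the separated molecules at ωB97X-D/def2-TZVP//B3LYP-D3(BJ)/def2-SVP in the gas phase.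

The second question sets the nitrone and the alkene as separate molecules against the ring. The step has a -29.3 kcal/mol reaction energy in electronic energy between the separate, relaxed molecules of the two sides at B3LYP-D3(BJ)/def2-SVP in the gas phase. Next in the series stands a -22.8 kcal/mol reaction energy in electronic energy between the separate, relaxed molecules of the two sides at B3LYP/def2-SVP//B3LYP-D3(BJ)/def2-SVP in the gas phase. The third entry is a -35.0 kcal/mol reaction energy in electronic energy between the separate, relaxed molecules of the two sides at M06-2X/6-311+G(d,p)//B3LYP-D3(BJ)/def2-SVP in the gas phase. Then comes a -31.5 kcal/mol reaction energy in electronic energy between the separate, relaxed molecules of the two sides at PBE0-D3(BJ)/def2-TZVP//B3LYP-D3(BJ)/def2-SVP in the gas phase. The series closes with a -30.3 kcal/mol reaction energy in electronic energy between the separate, relaxed molecules of the two sides at ωB97X-D/def2-TZVP//B3LYP-D3(BJ)/def2-SVP in the gas phase.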